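The bond to be made in `[H]/N=[C:3](\[N:2]=[C:7](N)N)[O:6]C>>C[O:6][C:7](N)(N)[N:2]=[C:3]=N` is C7-O6, and the bond to be broken is C3-O6. What is called its class here: steps of two public data sets, computed anew, whose bonds form, break and change in order between the same elements and in the same pattern as this one's.

The reactant is an open chain with no formal charge on any atom, and its chain runs through N2, which joins C3 on one side and C7 on the other. C3 bears three neighbours: N2 by a single bond, O6 by a single bond, and an imine nitrogen by a double bond. That imine nitrogen carries one hydrogen, and O6 carries a methyl group, which makes the oxygen substituent on C3 a methoxy group. C7 also bears three neighbours: N2 by a double bond and two amino groups by single bonds. The chain therefore holds two carbon-nitrogen double bonds, one at each end of the sequence from the imine nitrogen through C3 and N2 to C7.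

The step carries the methoxy group from C3 to C7, with O6 keeping its methyl group. In the same step C7-N2 drops to a single bond and C3-N2 rises to a double bond. The amino groups stay on C7 and the imine nitrogen stays on C3, with all their hydrogens, and none of those bonds is among the bonds that change. At the saddle point the reacting atoms O6, C3, N2 and C7 form a ring of four atoms. Neither the reactant nor the product as drawn contains a ring. What is new in the product is the bond from C7 to O6, which leaves C7 with four single bonds, and the second double bond at C3, which now bears the two nitrogens alone.

Both barriers are electronic energies in the gas phase, counted from the minimum at the reactant end of the path, on geometries from B3LYP-D3(BJ)/def2-SVP. The barrier of this step: 56.1 kcal/mol at B3LYP/def2-SVP; 55.1 kcal/mol at B3LYP-D3(BJ)/def2-SVP; the move, -1.0 kcal/mol. That move has a median of -0.7 kcal/mol in its class (72 steps computed alike) and runs from -1.3 kcal/mol to -0.2 kcal/mol in eight of ten: this step lies inside that span. In eight of ten or more of these steps the class's median, added to the barrier at B3LYP/def2-SVP, gave the barrier at B3LYP-D3(BJ)/def2-SVP to within 0.6 kcal/mol: on a next step of the class computed alike allow for that much. On this step itself 56.1 kcal/mol with the median added gives 55.4 kcal/mol, 0.3 kcal/mol from the 55.1 kcal/mol at B3LYP-D3(BJ)/def2-SVP: within that allowance; taken as it is, the barrier at B3LYP/def2-SVP misses that at B3LYP-D3(BJ)/def2-SVP by 1.0 kcal/mol; this step is one of the 72 steps counted.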